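`[Au+:3]<-1(<-[C:1](C)#[C:4]1c1c([NH2:2])ccc(C(/C=C/c2nc3c(cccc3)c([nH]2)=O)=O)c1)<-[P:5](C)(c1ccccc1)C`

Start with what stays the same on both sides of the step: the methyl on C1, the aryl ring on C4, and the side chain ending in a quinazolinone. Here is the step: `[Au+:3]<-1(<-[C:1](C)#[C:4]1c1c([NH2:2])ccc(C(/C=C/c2nc3c(cccc3)c([nH]2)=O)=O)c1)<-[P:5](C)(c1ccccc1)C>>[Au:3]([C:4]1=[C:1](C)[NH2+:2]c2c1cc(C(/C=C/c1nc3ccccc3c([nH]1)=O)=O)cc2)<-[P:5](C)(c1ccccc1)C`

Arrows in the drawing mark ligand atoms that lend electrons to the metal, and neighbouring carbons with arrows are held side-on as one unit. What sits on the metal? In the starting complex Au3 carries dimethylphenylphosphine. Alongside it, Au3 holds the alkyne C4-C1. Now find N2: it sits on the aryl ring, on the carbon next to the ring carbon bonded to C4. What happens here is the closure of a five-membered ring by a neighbouring heteroatom on a gold-bound alkyne. In the drawing C1-N2 forms, and Au3-C1 breaks. Behind coordinates and energies stands OrbMol v2, which is a neural network potential. The complex is a singly charged cation, computed without a counterion.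

The forecaster saw the structures, the type of step, the method and a remark on the start, and no number. The forecaster pictured N2 attacking C1 while gold slipped onto C4 to become a vinyl, with Au3-C1 stretching well past its starting value and Au3-C4 tightening. It judged the phosphine a fairly strong donor, which took a little electrophilic edge off the cation yet helped support the vinyl gold product. The methyl on C1 seemed to add slight hindrance while helping that carbon carry positive charge. The main penalty, it reasoned, came from the acyl group para to N2, which drew electron density from the nitrogen lone pair, made N2 a poorer nucleophile and destabilised the ammonium. Bending the alkyne substituents and twisting that lone pair out of conjugation, it judged, added strain on top. It therefore settled on a moderate barrier and a mildly downhill step, with the new carbon-nitrogen bond and ring offset by an unrelieved ammonium on an electron-poor ring and by lost aniline conjugation. It reasoned that the same electronic penalty placed the saddle somewhat late.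

OrbMol v2 was fitted to ωB97M-V/def2-TZVPD; a small network taught at that level on like steps corrected its electronic energies. Zero-point energy is left out of the electronic energies. Barriers are counted from the first minimum, as gas-phase electronic energy, if nothing else is said. The step meets a barrier that comes to 15.8 kcal/mol in electronic energy. One starting conformer lies behind the barrier. The forecast of 14.0 kcal/mol for the barrier in electronic energy turned out 1.8 kcal/mol too low. What is the full price of the climb? It comes to 16.1 kcal/mol as the free energy of activation at 298 K and one atmosphere (low modes after Grimme). Thermal terms were taken from the potential without the correction.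

Where does the step end? The second minimum sits 3.7 kcal/mol below the first in electronic energy. The guess of -6.0 kcal/mol for the end minus the start in electronic energy came out 2.3 kcal/mol too low. In free energy at 298 K, the end minus the start is 1.3 kcal/mol.

What does the path look like atom by atom? At the outset Au3-C4 is 2.29 Å, at the top 2.11 Å, at the finish 2.07 Å. C4-C1 runs from 1.23 Å through 1.26 Å at the top to 1.33 Å. At the outset the angle Au3-C4-C1 is 75°, at the top 112°, at the finish 134°. At the top C1-N2 is 2.33 Å, at the finish 1.53 Å. On C1-N2 in the transition state the forecaster named 2.00 Å, which is 0.33 Å too short. At the top Au3-C1 is 2.84 Å; it is 2.30 Å at the outset and 3.14 Å at the finish. The guess for Au3-C1 at the saddle point, 2.62 Å, proved 0.22 Å too short.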